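Which bonds have to be made and which broken in `N#Cc1cccc([C:5]2=[C:2](C(F)(F)F)[CH2:7][O:4][C:1](=O)[CH2:3]2)c1>>N#Cc1cccc([C:5]([C:2](C(F)(F)F)=[CH2:7])=[CH2:3])c1.O=[C:1]=[O:4]`?

As drawn, from left to right, this step is a retro-hetero-Diels-Alder loss of carbon dioxide from a 3,6-dihydro-2-pyranone to a diene.

Two bonds break: C3-C1 and C7-O4. No pair of atoms ends up bonded that is unbonded in the reactant. The making happens between neighbours: C3-C5 rises to a double bond, C2-C7 rises to a double bond and O4-C1 rises to a double bond, while C5-C2 drops to a single bond.

What does the reactant look like? The reactant, `N#Cc1cccc([C:5]2=[C:2](C(F)(F)F)[CH2:7][O:4][C:1](=O)[CH2:3]2)c1`, is a six-membered ring running C5, C2, C7, O4, C1, C3 and back to C5, with a carbon-carbon double bond between C5 and C2.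

What sits on those atoms? C5 carries a benzene ring with a cyano group meta to the point of attachment. C2 carries a trifluoromethyl group. C7 and C3 are both methylene carbons. C1 is the carbonyl carbon of the ester group, and O4 is its ring oxygen.

What comes out? The diene `[CH2:3]=[C:5]([C:2](=[CH2:7])C(F)(F)F)c1cccc(C#N)c1` has C3 and C7 as its two methylene ends and C5 and C2 as its inner carbons. C1, O4 and the carbonyl oxygen make up carbon dioxide, `O=C=O`.

As its zero a barrier has the reactant at its lowest located minimum; barriers are told in electronic energy, at B3LYP-D3(BJ)/def2-SVP; nothing was optimised in a solvent model: the gas-phase geometries are kept, and the energy in such a model is computed on them as they are. This step has a barrier of 38.4 kcal/mol in the gas phase and one of 38.2 kcal/mol in a conductor-like polarizable continuum model of toluene; that makes a shift of -0.2 kcal/mol. In the class as counted, 493 steps, a median shift of -1.2 kcal/mol is found, and a span of -2.2 kcal/mol to -0.4 kcal/mol for eight of ten; this step belongs to those counted and lies above that span. Should a further step of the class come up, its barrier in the gas phase less 1.2 kcal/mol stands for the one in the conductor-like model of toluene, the margin being 1.0 kcal/mol (so far does the span reach from its median); the margin is on the shift alone, not on how true the continuum model is; more than half of the median shift is margin here (1.0 kcal/mol of 1.2 kcal/mol): the direction carries to a further step, the size much less so. Carried out on this step, the rule gives 38.4 kcal/mol less 1.2 kcal/mol, that is 37.2 kcal/mol, and the calculation in the conductor-like model of toluene has 38.2 kcal/mol; the gap, 1.0 kcal/mol, lies inside the margin; the barrier in the gas phase, left as it is, lies 0.2 kcal/mol from the value computed in the conductor-like model of toluene: nearer than the rule's estimate; a step past the span's end nearer the median may still be inside the margin, which goes by the longer side.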